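`Clc1ccccc1[C:2]#[N+:4][O-:9].C[C:3]#[C:6]C`

A phenyl ring with a chlorine atom on the carbon next to its point of attachment sits on C2 of the nitrile oxide, and one methyl group sits on each alkyne carbon, C3 and C6: `Clc1ccccc1[C:2]#[N+:4][O-:9].C[C:3]#[C:6]C>>C[c:3]1[c:2](-c2ccccc2Cl)[n:4][o:9][c:6]1C`. As drawn, from left to right, this step is a 1,3-dipolar cycloaddition of a nitrile oxide to an alkyne. One reactant, `[O-:9][N+:4]#[C:2]c1ccccc1Cl`, is a chain of three atoms, C2, N4 and O9, drawn with a triple bond C2-N4, a positive formal charge on N4 and a negative formal charge on O9. The other reactant, `C[C:3]#[C:6]C`, is a four-carbon alkyne with its triple bond C3-C6 in the middle of the chain. Each alkyne carbon bears the same group, and exchanging the labels C3 and C6 gives the same product. Two bonds form, C2-C3 and O9-C6. The triple bonds C2-N4 and C3-C6 of the reactants become ring bonds of the product, `C[c:6]1[o:9][n:4][c:2](-c2ccccc2Cl)[c:3]1C`, a five-membered ring that runs C2, C3, C6, O9, N4. The product is drawn without formal charges. The geometries are those optimised in the gas phase, and a solvent model enters by single-point energies on them; the zero of every barrier is the separated molecules; the barriers told here are electronic energies, all at B3LYP-D3(BJ)/def2-SVP. This step has a barrier of 12.3 kcal/mol in the gas phase and one of 13.2 kcal/mol in a conductor-like polarizable continuum model of toluene: the change of medium shifts the barrier by +0.9 kcal/mol. With 285 steps of this class counted, the median shift of the barrier is +1.1 kcal/mol; eight of ten lie between +0.6 kcal/mol and +1.6 kcal/mol; this step, itself counted, lies within that span. Where a further step of this class comes in, the class's rule gives that step's barrier in the conductor-like model of toluene as the one in the gas phase plus 1.1 kcal/mol, in most cases within 0.5 kcal/mol, the span's greatest distance from the median; what the margin covers is the shift's spread among the counted steps, not a model's error. Taking this step as the case, 12.3 kcal/mol plus 1.1 kcal/mol is 13.4 kcal/mol; computed in the conductor-like model of toluene, the barrier is 13.2 kcal/mol; the two lie 0.2 kcal/mol apart, inside the margin; without the 1.1 kcal/mol of the rule the gap is 0.9 kcal/mol.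

How often such an estimate holds was counted on some computed cases of the class; for further cases it may hold less often.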